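`O=[C:3]([CH:5]=[N+:2]=[N-:7])[CH2:8]Cc1ccncc1`

Take C8-C5, C8-C3 and C5-N2: which of these bonds have to be made and which broken in `O=[C:3]([CH:5]=[N+:2]=[N-:7])[CH2:8]Cc1ccncc1>>[N:7]#[N:2].O=[C:3]=[CH:5][CH2:8]Cc1ccncc1`? The step drawn here, read from left to right, is a Wolff rearrangement. You need one new bond, C8-C5, and two broken ones, C8-C3 and C5-N2. How many molecules do you count? One on the left, two on the right.

What is the starting molecule? Read it around C3, a ketone carbon, double-bonded to oxygen and single-bonded to two carbons, C5 and C8. C5 bears one hydrogen and a diazo group: it is double-bonded to N2, which carries a formal positive charge, and N2 is double-bonded to N7, which carries a formal negative charge. C8 is a methylene carbon. From it the chain runs through one further methylene carbon to a pyridine ring, a six-membered ring with one nitrogen, joined at the carbon opposite that nitrogen. That further methylene carbon and the ring stand the same on both sides of the arrow.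

Now the changes, atom by atom. C8-C5 forms, a new carbon-carbon bond. C8-C3 breaks, and C8 keeps its two hydrogens and the chain to the ring. C5-N2 breaks, and N2 and N7 stand apart as a neutral molecule.

What is new on the right? N2-N7, drawn double on the left, is the triple bond of that nitrogen molecule, and C3-C5 rises to a double bond. C3 now bears just the oxygen and C5, with a double bond to each: the other product is a ketene, and C5 bears its hydrogen and C8.

In this class one molecule passes through the saddle point; level, geometries and harmonic frequencies: B3LYP-D3(BJ)/def2-SVP; an ideal gas, 298.15 K, 1 atm; barriers count from the reactant at its lowest located minimum. Added here are the changes in zero-point energy and thermal enthalpy and the entropy term, which is minus the temperature times the change in entropy. The barrier goes from 44.2 kcal/mol in electronic energy to 40.2 kcal/mol in free energy: by -4.0 kcal/mol. By itself the entropy term is -1.1 kcal/mol: on one molecule's way to the saddle point, translation and nearly all rotation stay as they were. Four in five of 104 counted reactions of the class show a correction from -5.6 kcal/mol to -3.6 kcal/mol, median -4.9 kcal/mol; here it lies inside that range. For a further reaction of the class: its electronic barrier less 4.9 kcal/mol, margin 1.3 kcal/mol: enough in at least four of five counted reactions. 44.2 kcal/mol less 4.9 kcal/mol leaves 39.3 kcal/mol; computed: 40.2 kcal/mol; the gap, 0.9 kcal/mol, lies inside the margin. On the same geometries the more reliable ωB97M-V/def2-TZVP gives this step an electronic barrier of 35.2 kcal/mol.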